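First thought on seeing this step: `c1(cc(cc(c1OC)OC)N1C([C@@H]([C@H]1c1ccc(OC)cc1)[CH:7]=[CH2:9])=O)OC.C1CCCCC1[C:2]#[N+:4][O-:5]>>C1CC([C:2]2[CH2:9][C@H:7]([C@@H]3[C@H](N(C3=O)c3cc(c(c(OC)c3)OC)OC)c3ccc(cc3)OC)[O:5][N:4]=2)CCC1`. The forecaster reasoned that both new bonds would form in one transition state at unequal rates. In kind, the step is a cycloaddition of a nitrile oxide to a terminal alkene. The forecaster was shown the drawings, the bonds that change, the method and the questions, and no number.

In the substrate, C7 and C9 are the two carbons of the vinyl group. C7 is bonded to the lactam ring, and C9 is the terminal carbon. In the cyclohexyl nitrile oxide, C2 bears the cyclohexyl ring and is bonded to N4, and N4 is bonded to O5. The new bonds are C9-C2 and C7-O5. In the product C9-C7 turns into a single bond, and C2-N4 is a double bond. The product carries a new five-membered ring with one oxygen and one nitrogen in it.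

The forecaster expected C9-C2 to be the shorter of the two at the transition state. It reasoned that the nitrile oxide carbon should have the better orbital overlap with the alkene terminus. The forecaster expected C7-O5 to be noticeably longer because C7 carries the lactam ring. The forecaster judged that the alkene would offer little electronic acceleration or retardation. It assumed that the cyclohexyl group would add only a slight cost. The forecaster reasoned that bending the linear nitrile oxide would be the main source of the barrier. It argued that the two new sigma bonds should offset this bending. The forecaster thought that contact between the cyclohexyl ring and the aryl and lactam groups should stabilise the transition state. It concluded that this contact should pull the barrier down to a figure it then committed to.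

For the energies, counting starts at the isolated molecules, with gas-phase electronic energy. Energies and geometries rest on OrbMol v2, which is a neural network potential. The potential imitates ωB97M-V with def2-TZVPD. Geometries and energies both include a correction from a small network taught on similar steps at the potential's target DFT level. The calculation shows an activation barrier of 10.5 kcal/mol. The blind forecast of 10.0 kcal/mol for the barrier lies 0.5 kcal/mol under the calculated value. Alongside that stands an energy of reaction of -50.2 kcal/mol between the isolated, relaxed molecules of the two sides. The barrier rests on one starting conformer.

GFN2-xTB supplied charges and Wiberg bond orders. The two forming bonds appear as C9-C2 with a bond order of 0.27 in the transition structure and C7-O5 with a bond order of 0.21. The vinyl unit has C9-C7 with a bond order of 1.67, and the nitrile oxide unit has C2-N4 with a bond order of 2.11 and N4-O5 with a bond order of 1.36.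

Now the lengths. The product has C9-C2 measuring 1.51 Å at the end of the path and a C7-O5 distance of 1.44 Å in the path's last minimum. The saddle point shows C9-C2 at 2.19 Å. The forecast of 2.22 Å for C9-C2 is 0.03 Å longer than the calculated value. Next comes a C7-O5 distance of 2.21 Å in the transition state. The forecast of 2.42 Å for C7-O5 is 0.21 Å longer than the calculated value.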